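The ring of six atoms in which the bonds change at the saddle point of `CC[N:6]=[O:2].C[CH2:9][CH:8](C)[NH2:5]>>[H]/[N:5]=[CH:8]/C.CC[N:6]([OH:2])[CH2:9]C` runs from C9 through N6, O2, H5, N5 and C8 and closes back at C9. The structures show what has to happen along that ring. In `CC[N:6]=[O:2]`, the nitrogen carries an ethyl group and a double bond to oxygen. In `C[CH2:9][CH:8](C)[NH2:5]`, C8 bears the amine nitrogen, a methyl group and the ethyl group whose methylene carbon is C9. Two bonds form, C9-N6 and H5-O2, and two break, C8-C9 and N5-H5. C8-N5 rises to a double bond, and N6-O2 drops to a single bond. C8 keeps its methyl group and ends up in `[H]/N=C/C`. C9 carries its own methyl group over to N6, which then bears two ethyl groups and the oxygen in `CCN(O)CC`.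

The saddle point and the minima on both sides were optimised at B3LYP-D3(BJ)/def2-SVP; every other level enters as a single point on those geometries. How high is the barrier of this step, and how far apart do the values stand from level to level? Unless something else is named, an energy here is an electronic energy at B3LYP-D3(BJ)/def2-SVP in the gas phase, and a barrier is counted from the separated molecules. The optimised saddle point carries a barrier of 55.4 kcal/mol in electronic energy above the separated molecules at B3LYP-D3(BJ)/def2-SVP in the gas phase. The first single point yields a barrier of 62.8 kcal/mol in electronic energy above the separated molecules at B3LYP/def2-SVP//B3LYP-D3(BJ)/def2-SVP in the gas phase. Next comes a barrier of 70.0 kcal/mol in electronic energy above the separated molecules at M06-2X/def2-TZVP//B3LYP-D3(BJ)/def2-SVP in the gas phase. The third single point returns a barrier of 70.8 kcal/mol in electronic energy above the separated molecules at ωB97M-V/def2-TZVP//B3LYP-D3(BJ)/def2-SVP in the gas phase.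

Now the two sides of the step. The optimised minima give a reaction energy in electronic energy between the separate, relaxed molecules of the two sides at B3LYP-D3(BJ)/def2-SVP in the gas phase that comes to -5.0 kcal/mol. From the first single point comes a reaction energy in electronic energy between the separate, relaxed molecules of the two sides at B3LYP/def2-SVP//B3LYP-D3(BJ)/def2-SVP in the gas phase that comes to -5.5 kcal/mol. The second yields a reaction energy in electronic energy between the separate, relaxed molecules of the two sides at M06-2X/def2-TZVP//B3LYP-D3(BJ)/def2-SVP in the gas phase that comes to -5.9 kcal/mol. The third returns a reaction energy in electronic energy between the separate, relaxed molecules of the two sides at ωB97M-V/def2-TZVP//B3LYP-D3(BJ)/def2-SVP in the gas phase that comes to -4.6 kcal/mol.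

How far does each barrier stand from the one at the level of the geometry? Going from B3LYP-D3(BJ)/def2-SVP to B3LYP/def2-SVP//B3LYP-D3(BJ)/def2-SVP, in electronic energy in the gas phase, raises the barrier, counted from the separated molecules, by 7.3 kcal/mol. Next, going from B3LYP-D3(BJ)/def2-SVP to M06-2X/def2-TZVP//B3LYP-D3(BJ)/def2-SVP, in electronic energy in the gas phase, raises the barrier, counted from the separated molecules, by 14.5 kcal/mol. Finally, going from B3LYP-D3(BJ)/def2-SVP to ωB97M-V/def2-TZVP//B3LYP-D3(BJ)/def2-SVP, in electronic energy in the gas phase, raises the barrier, counted from the separated molecules, by 15.3 kcal/mol.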